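`[CH2:2]=[O+:1][O-:5].CN(C)C(=O)[CH:4]=[CH2:3]>>CN(C)C(=O)[C@H:4]1[O:5][O:1][CH2:2][CH2:3]1`

`[CH2:2]=[O+:1][O-:5].CC(=O)c1ccc([CH:4]=[CH2:3])cc1>>CC(=O)c1ccc([C@@H:4]2[O:5][O:1][CH2:2][CH2:3]2)cc1`

One class holds both reactions shown: taken from left to right as drawn, either one is a 1,3-dipolar cycloaddition of a carbonyl oxide to an alkene.

One change separates the two: the group on C4 is dimethylcarbamoyl in the dimethylcarbamoyl member and 4-acetylphenyl in the 4-acetylphenyl member. Left-hand side, both members: the carbonyl oxide, with methylene carbon C2 double-bonded to O1, O1 carrying the formal plus charge and bonded to O5, O5 carrying the formal minus charge; next to it the alkene, with C3 as its methylene end and C4 as its substituted end. Right-hand side, both members: one molecule, with a saturated five-membered ring of C4, O5, O1, C2 and C3. Two bonds are new there: C2-C3 and O5-C4. C2-O1 drops to a single bond, C3-C4 drops to a single bond, and the formal charges on O1 and O5 are gone.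

The changed group is bonded directly to C4 on both sides, so it stands on an atom whose bonds change. In the dimethylcarbamoyl member, the group's carbonyl carbon is the atom bonded to C4. In the 4-acetylphenyl member, a benzene ring carbon is bonded to C4, and the acetyl group stands para to that carbon, away from the atoms whose bonds change.

Two reaction energies within 1.0 kcal/mol of each other are too close to call; otherwise the more negative one is named as the lower; the structures of reactants and products were optimised once, at B3LYP-D3(BJ)/def2-SVP, and their harmonic frequencies come from that level too; right-hand side less left-hand side, taken between the separate, relaxed molecules of the two sides: that is either member's reaction energy; what is compared throughout is the reaction energy at B3LYP-D3(BJ)/def2-SVP in the gas phase; in the zero-point-corrected energy each molecule's electronic energy is raised by the zero-point energy of its harmonic vibrations.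

The dimethylcarbamoyl member's reaction energy in electronic energy amounts to -68.8 kcal/mol, the 4-acetylphenyl member's to -65.9 kcal/mol: a difference of 2.9 kcal/mol, and the dimethylcarbamoyl member lies lower.

In the zero-point-corrected energy, -63.4 kcal/mol is computed as the reaction energy of the dimethylcarbamoyl member, -60.8 kcal/mol as that of the 4-acetylphenyl member; the two differ by 2.6 kcal/mol, with the dimethylcarbamoyl member the lower.

The difference, the 4-acetylphenyl member's reaction energy less the dimethylcarbamoyl member's, is what a formal exchange would cost or give: the 4-acetylphenyl member's reaction forwards together with the dimethylcarbamoyl member's backwards.

The step from electronic energy to the zero-point-corrected energy changes the reaction energy of the dimethylcarbamoyl member by +5.4 kcal/mol and that of the 4-acetylphenyl member by +5.1 kcal/mol; the difference reads +2.9 kcal/mol in electronic energy and +2.6 kcal/mol in the zero-point-corrected energy and so changes by 0.3 kcal/mol.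

For 196 pairs from 175 reactions of the class, by size, reaction energies shift by 5.2 kcal/mol in the median and differences change by 0.2 kcal/mol; eight in ten differences change by no more than 0.4 kcal/mol; of 136 pairs with a lower member in electronic energy, that member is still the lower in the zero-point-corrected energy in 130, the other one in none, and the call is too close in 6; this pair is part of that count.

Looking ahead to the next pair of this class, take the difference as it stands in electronic energy and use that value in the zero-point-corrected energy: eight pairs out of ten stay within 0.4 kcal/mol; the ranking is kept in 130 of 136 ranked pairs; for a single reaction energy the median shift is 5.2 kcal/mol, two times the difference's 0.2 kcal/mol or more; what is measured is the change of the kind of energy, not the error of the harmonic treatment.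

Held against that rule, this pair's difference changes by 0.3 kcal/mol, within the rule's 0.4 kcal/mol; the ranking is the same both times: the dimethylcarbamoyl member lies lower in electronic energy and in the zero-point-corrected energy.

How often such an estimate holds was counted on some computed cases of the class; for further cases it may hold less often.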